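A: The forecaster thought first of a six-membered ring shedding its carboxyl unit: `CC(C)C[C:3]1=[CH:8][CH2:1][C:2](=O)[O:7][C@H:5]1C>>CC(C)C/[C:3]([CH:8]=[CH2:1])=[CH:5]\C.O=[C:2]=[O:7]`. The step drawn here, read from left to right, is a retro-hetero-Diels-Alder loss of carbon dioxide from a 3,6-dihydro-2-pyranone to a diene.

B: Read the drawing for me. What goes where?

A: C3 carries the isobutyl group and C5 the methyl group. C1-C2 and C5-O7 break, and C2 leaves with O7 as carbon dioxide. C1-C8 rises to a double bond, C3-C5 rises to a double bond, O7-C2 rises to a double bond, and C8-C3 drops to a single bond.

B: What did the forecaster make of the two breaking bonds?

A: The forecaster reasoned that oxygen would be the better leaving partner. It reasoned that C5 would stabilize developing positive character well thanks to its methyl group and allylic position. The forecaster argued that breaking C1-C2 between a methylene carbon and the carbonyl carbon would bring little stabilization. So C5-O7 should stretch somewhat further than C1-C2 at the transition state, and the forecaster guessed a length for each.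

B: And the height of the barrier?

A: The forecaster assumed that the step would be close to thermoneutral or mildly unfavorable in electronic energy. The gain in new carbon-carbon pi bonds and carbon dioxide should roughly offset the loss of the sigma bonds. The forecaster inferred a barrier from that balance.

B: And the look of the transition state?

A: The forecaster concluded that a roughly thermoneutral step with both bonds partly broken would have a central transition state.

B: Now the calculation. What does the saddle point look like?

A: The optimised structure has a single imaginary frequency of 422i cm-1.

B: What moves in that mode?

A: C1-C2 makes up 57% of the stretching of the two breaking bonds in the imaginary mode, and C5-O7 makes up 43% of the stretching of the two breaking bonds in the imaginary mode.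

B: Where do those two bonds begin?

A: The reactant holds a C1-C2 distance of 1.52 Å at the reactant end of the path and a C5-O7 distance of 1.45 Å.

B: And at the saddle point?

A: The transition state has a C1-C2 distance of 1.73 Å at the transition state. The forecast of 2.05 Å for C1-C2 is 0.32 Å longer than the calculated value. The partner bond comes with a C5-O7 distance of 2.23 Å. The forecast of 2.20 Å for C5-O7 is 0.03 Å shorter than the calculated value and counts as a hit.

B: How high is the climb, then?

A: Unless something else is named, an energy here is an electronic energy at ωB97X-D/def2-SVP on geometries from B3LYP-D3(BJ)/def2-SVP in the gas phase, and a barrier is counted from the reactant at its lowest located minimum. Across the step as drawn, the calculation gives an 8.3 kcal/mol reaction energy in electronic energy between the separate, relaxed molecules of the two sides at ωB97X-D/def2-SVP//B3LYP-D3(BJ)/def2-SVP in the gas phase. For the way up to the saddle point it finds a barrier in electronic energy above the reactant at its lowest located minimum at ωB97X-D/def2-SVP//B3LYP-D3(BJ)/def2-SVP in the gas phase that comes to 43.3 kcal/mol. The blind forecast of 43.0 kcal/mol for the barrier in electronic energy above the reactant at its lowest located minimum at ωB97X-D/def2-SVP//B3LYP-D3(BJ)/def2-SVP in the gas phase lies 0.3 kcal/mol under the calculated value and counts as a hit.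

B: Turn to the bonding at the saddle point.

A: The bond orders are of Wiberg's kind, in the IAO basis and the charges are IAO charges, at B3LYP-D3(BJ)/def2-SVP. The breaking bonds show a C1-C2 bond order of 0.65 at the transition state and a C5-O7 bond order of 0.25. Alongside them stand a C1-C8 bond order of 1.27 and a C3-C5 bond order of 1.41. The carboxyl unit has an O7-C2 bond order of 1.48, and the old ring double bond has a C8-C3 bond order of 1.43.

B: How far has each breaking bond come?

A: C1-C2 stands at 32% of its change in bond order, and C5-O7 stands at 72% of its change in bond order. On average the two breaking bonds stand at 52% of their change in bond order. The blind forecast that the transition state would be central holds: this is a central transition state.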